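Let us start at the board with the groups as drawn. Here is the reaction of the 2-chlorophenyl member, `CS/[CH:9]=[CH:8]/[CH:5]=[CH2:4].Clc1ccccc1[CH:1]=[O:7]>>CS[C@H:9]1[CH:8]=[CH:5][CH2:4][C@H:1](c2ccccc2Cl)[O:7]1`. C9 carries the methylthio group and sits at one end of the diene, and C4 at the other end is a methylene. C1 is the aldehyde carbon, double-bonded to O7, and in this member it carries the 2-chlorophenyl group. Now we rub out that ring and draw the second aldehyde, `c1coc([CH:1]=[O:7])n1`, where C1 carries the oxazol-2-yl group. The diene stays as it was. We have changed one group, and it sits directly on C1, an atom of a forming bond. Two bonds form, C4-C1 and C9-O7, and a ring of six atoms closes in the product.

What should that change do? The forecaster reasoned that any group on C1 that pulls electron density out of the carbonyl should lower the barrier. The forecaster judged the 2-chlorophenyl group to be only mildly withdrawing. It thought that the ortho chlorine would hinder the approach of the diene. The oxazol-2-yl group was expected to pull strongly through its ring oxygen and its nitrogen, and its slimmer ring should present less hindrance. The forecaster concluded that the oxazol-2-yl member would have the lower barrier. The forecaster reasoned that the electronic difference between the two rings would be real but not dramatic, and it guessed a definite size for the gap.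

Here the level is ωB97M-V/def2-TZVP//B3LYP-D3(BJ)/def2-SVP in the gas phase, energies are told in electronic energy and a barrier is measured from the separated molecules, save where something else is named. The order of the two barriers: the blind forecast that the oxazol-2-yl member would have the lower barrier holds: the barrier in electronic energy above the separated molecules at ωB97M-V/def2-TZVP//B3LYP-D3(BJ)/def2-SVP in the gas phase for the oxazol-2-yl member, 18.0 kcal/mol, is lower than that for the 2-chlorophenyl member, 20.3 kcal/mol. The blind forecast of 2.5 kcal/mol for the gap by which the oxazol-2-yl member would lie below the other, both barriers taken in electronic energy above the separated molecules at ωB97M-V/def2-TZVP//B3LYP-D3(BJ)/def2-SVP in the gas phase, came out 0.2 kcal/mol too large, which counts as a hit. Going from one ring to the other on C1, the barrier in electronic energy above the separated molecules at ωB97M-V/def2-TZVP//B3LYP-D3(BJ)/def2-SVP in the gas phase of the oxazol-2-yl member lies 2.3 kcal/mol below that of the 2-chlorophenyl member.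

Now we look at each transition state. In both members the reacting atoms form a ring of six atoms, and the shape is exo. The bond orders are of Wiberg's kind, in the IAO basis, at B3LYP-D3(BJ)/def2-SVP. We take C4-C1 at the carbon that carries the changed group, then C9-O7 at the oxygen. How far has each one come? The two members are about the same in the mean share of their change in bond order that the two forming bonds have made, the share of its change in bond order that C4-C1 has made and the share of its change in bond order that C9-O7 has made, all at the transition state. At the transition state of the 2-chlorophenyl member, C9-O7 is less advanced than C4-C1. How evenly do the two bonds change in each member? The synchronicity at the transition state of the oxazol-2-yl member, 0.82, is larger than that at the transition state of the 2-chlorophenyl member, 0.75. And where on the path do we stand? The transition state is central in both members. Where does the step end? The reaction energy in electronic energy between the separate, relaxed molecules of the two sides at ωB97M-V/def2-TZVP//B3LYP-D3(BJ)/def2-SVP in the gas phase for the oxazol-2-yl member, -31.1 kcal/mol, is lower than that for the 2-chlorophenyl member, -29.1 kcal/mol. Finally, the two barriers once again: the barrier in electronic energy above the separated molecules at B3LYP-D3(BJ)/def2-SVP in the gas phase for the oxazol-2-yl member, 13.3 kcal/mol, is lower than that for the 2-chlorophenyl member, 16.0 kcal/mol.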